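Start with what has to be broken and what has to be made, and read it off this drawing: `C[Si](C)(C)O[C:3]1=[C:6](C)[CH2:2][S@@:7](=O)[O:5][CH2:9]1>>C[Si](C)(C)O[C:3]([C:6](C)=[CH2:2])=[CH2:9].O=[S:7]=[O:5]`. As drawn, from left to right, this step is a retro-hetero-Diels-Alder loss of sulfur dioxide from a sultine to a diene.

Which bonds are gone on the product side? C2-S7 breaks and C9-O5 breaks, and those two are what hold the sulfur and its ring oxygen to carbon. What is new, then? Among the carbons, C2-C6 rises to a double bond and C3-C9 rises to a double bond, while C3-C6 drops to a single bond. At the sulfur, O5-S7 rises to a double bond. Now look at the molecules. On the left you have one: a six-membered ring running C3, C6, C2, S7, O5, C9, with a double bond between C3 and C6. What sits on those atoms? C3 carries a trimethylsilyloxy group and C6 a methyl group; C2 and C9 are methylene carbons; S7 bears a second oxygen, doubly bonded, outside the ring, and its configuration is drawn as defined. On the right you have two molecules. One is the diene, with methylene ends C2 and C9 and inner carbons C6 and C3. The other is sulfur dioxide, S7 with O5 and that second oxygen.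

The comparison is of electronic energies in the gas phase; reaction energies are differences between the separate, relaxed molecules of the two sides; both levels are run on one set of geometries, from B3LYP-D3(BJ)/def2-SVP. At B3LYP/def2-SVP this step's reaction energy is 10.1 kcal/mol; at B3LYP-D3(BJ)/def2-SVP it is 17.9 kcal/mol, a shift of +7.8 kcal/mol. For this class (326 counted steps), the shift has a median of +7.7 kcal/mol, eight of ten from +6.0 kcal/mol to +8.9 kcal/mol; this step is among those counted and lies inside that span. As to a further step of the class, add 7.7 kcal/mol to its reaction energy at B3LYP/def2-SVP to estimate the one at B3LYP-D3(BJ)/def2-SVP, give or take 1.7 kcal/mol, that span's farthest reach from its median; it is the shift's spread that the margin measures: how near either level comes to the true value is another matter. For this step the rule yields 10.1 kcal/mol plus 7.7 kcal/mol, that is 17.8 kcal/mol; at B3LYP-D3(BJ)/def2-SVP the calculation gives 17.9 kcal/mol; the two values lie 0.1 kcal/mol apart, inside the margin. The def2-SVP basis is too small for the bonds of oxidised sulfur. With the geometries unchanged, a better level, ωB97M-V/def2-TZVP, gives this step a reaction energy of +10.0 kcal/mol.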